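`[RhH2+:4]<-1(<-[P:6](C)(C)C)(<-[P:1](C)(C)C)(<-[CH:5]([C@@](C/C=C/[C@]2(C)O[C@H]([C@](O)(C)CC(=O)C=C(C)C)CC2)(C)O)=[CH2:2]1)<-[OH]C>>[RhH+:4](<-[P:6](C)(C)C)(<-[OH]C)(<-[P:1](C)(C)C)[C@@H:5]([CH3:2])[C@](C/C=C/[C@]1(C)O[C@H]([C@](C)(CC(=O)C=C(C)C)O)CC1)(O)C`
I start at the far end of the chain. An alkene ending in a pair of methyl groups leads into a ketone. A methylene follows, then a carbon with a methyl and a hydroxyl. That carbon sits on a saturated ring with an oxygen in it. The ring carries its own methyl, and from that same ring carbon a methylene-capped alkene linker runs onward. The linker reaches another carbon with a methyl and a hydroxyl. That carbon holds C5. C5 is doubly bonded to C2, a terminal methylene, and this alkene sits side-on on Rh4. Rh4 also carries H4. In the starting complex Rh4 bears two trimethylphosphine ligands and methanol. The neural network potential OrbMol v2 provided the energies and coordinates. I ask what moves. C2-H4 forms, and Rh4-H4 and Rh4-C2 pass into an agostic contact. The step is an insertion of an alkene into one rhodium-hydrogen bond of a cationic dihydride. Does the alkene have to turn first? The alkene starts lined up with the bond from Rh4 to H4, so no turn is in the barrier. How many ligand layouts were tried? One arrangement of the ligands was computed. Is a counterion present? The complex is a cation with one charge, computed without a counterion. What holds H4 at the end? At the end H4 and C2 are held by Rh4 in an agostic contact that is not drawn. Now I follow the shape. At the top of the barrier Rh4-H4 comes to 1.61 Å; it is 1.57 Å in the starting form and 1.86 Å in the final form. Rh4-C2 moves from 2.28 Å in the starting form to 2.24 Å at the top of the barrier and to 2.33 Å in the final form. I look at the alkene carbons. C5-C2 passes from 1.37 Å in the starting form to 1.42 Å at the top of the barrier and to 1.50 Å in the final form. I turn to the metal's other contacts. At the top of the barrier Rh4-C5 is 2.16 Å, in the final form 2.06 Å. At the top of the barrier Rh4-P1 stands at 2.35 Å; it is 2.40 Å in the starting form and 2.25 Å in the final form. At the top of the barrier Rh4-P6 is 2.31 Å; it is 2.27 Å in the starting form and 2.37 Å in the final form. Then I check the new bond. In the final form C2-H4 is 1.18 Å. No length is given for C2-H4 at the saddle, where the method is less sure. OrbMol v2 imitates ωB97M-V/def2-TZVPD, and a small network taught at that level on similar steps corrected its electronic energies. Now I turn to the energies. Barriers count from the starting form, as gas-phase electronic energy. The step climbs a 2.4 kcal/mol barrier. The barrier belongs to one starting conformer. I also read a return barrier of 6.2 kcal/mol. The step ends 3.8 kcal/mol below its start. How far can I lean on these figures? In one direction, forward or back, the barrier lies near the method's error. What do the energies leave out? The electronic energies hold no zero-point energy, while a hydrogen moves in this step.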